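The ring `CO[c:7]1[cH:9][cH:3]o[cH:5]1` carries a methoxy group on C7, and C7 stands next to C5. C3 and C5 each bear one hydrogen and are bonded to the ring oxygen. The partner `Clc1cccc(C[CH:4]=[O:2])c1` is an aldehyde: its carbonyl carbon C4 bears one hydrogen and a methylene group, and that methylene is attached to a benzene ring with chlorine at the meta position. The two combine to give `CO[C:7]1=[CH:9][C@H:3]2O[C@@H:5]1[O:2][C@@H:4]2Cc1cccc(Cl)c1`. Two bonds form, C3-C4 and C5-O2. C4-O2 drops to a single bond, C9-C7 rises to a double bond, and C3-C9 and C7-C5 drop to single bonds.

The step drawn here, read from left to right, is a hetero-Diels-Alder reaction of a diene with a heterodienophile.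

From these structures the forecaster reasoned that the methoxy group would make the ring a better nucleophile toward C4. The forecaster thought the chlorophenyl group would sharpen C4 only slightly. It expected the lost stabilisation of the furan ring to weigh against these features. It also reasoned that trading a carbonyl pi bond for a carbon-oxygen single bond would give less net bonding gain than an all-carbon partner. The forecaster concluded that the new bonds and the acetal at C5 would repay most of that loss, leaving the product below the separated molecules.

The setting, unless another is named: electronic energy, ωB97M-V/def2-TZVP//B3LYP-D3(BJ)/def2-SVP, the gas phase, with a barrier measured from the separated molecules. At the saddle point the reacting atoms form a ring, and the shape is exo. The calculation finds a 24.1 kcal/mol barrier above the separated molecules, in electronic energy at ωB97M-V/def2-TZVP//B3LYP-D3(BJ)/def2-SVP in the gas phase. For the climb itself, the blind forecast of 27.0 kcal/mol for the barrier in electronic energy above the separated molecules at ωB97M-V/def2-TZVP//B3LYP-D3(BJ)/def2-SVP in the gas phase came out 2.9 kcal/mol too high.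

Zero-point energy gives a 25.9 kcal/mol barrier above the separated molecules, in electronic energy with zero-point energy at ωB97M-V/def2-TZVP//B3LYP-D3(BJ)/def2-SVP in the gas phase. The enthalpy of activation is the enthalpy of the saddle point minus that of the separated molecules: electronic energy plus zero-point and thermal terms, with a pressure-volume term. Its value here is a 25.0 kcal/mol barrier above the separated molecules, in enthalpy at ωB97M-V/def2-TZVP//B3LYP-D3(BJ)/def2-SVP in the gas phase. Harmonic free energy gives a 40.1 kcal/mol barrier above the separated molecules, in free energy (harmonic, 1 atm) at ωB97M-V/def2-TZVP//B3LYP-D3(BJ)/def2-SVP in the gas phase. With the low modes after Grimme, the calculation has a 40.7 kcal/mol barrier above the separated molecules, in free energy (low modes after Grimme, 1 atm) at ωB97M-V/def2-TZVP//B3LYP-D3(BJ)/def2-SVP in the gas phase. A change of standard state yields a 38.2 kcal/mol barrier above the separated molecules, in free energy (harmonic, 1 M) at ωB97M-V/def2-TZVP//B3LYP-D3(BJ)/def2-SVP in the gas phase and a 38.8 kcal/mol barrier above the separated molecules, in free energy (low modes after Grimme, 1 M) at ωB97M-V/def2-TZVP//B3LYP-D3(BJ)/def2-SVP in the gas phase.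

The path ends with a reaction energy of 6.5 kcal/mol between the minima at the two ends of the path, in electronic energy at ωB97M-V/def2-TZVP//B3LYP-D3(BJ)/def2-SVP in the gas phase. The geometry calculation returns a reaction energy of 13.4 kcal/mol between the minima at the two ends of the path, in electronic energy at B3LYP-D3(BJ)/def2-SVP in the gas phase. The two sides show a reaction energy of -5.8 kcal/mol between the separate, relaxed molecules of the two sides, in electronic energy at ωB97M-V/def2-TZVP//B3LYP-D3(BJ)/def2-SVP in the gas phase. The blind forecast of -9.0 kcal/mol for the reaction energy in electronic energy between the separate, relaxed molecules of the two sides at ωB97M-V/def2-TZVP//B3LYP-D3(BJ)/def2-SVP in the gas phase came out 3.2 kcal/mol too low.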